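Notes to self on a ring closure with two ways to go. Both paths start from the same pair of molecules: `[CH:2]#[N+:3][CH2-:8]` and `C/[CH:5]=[CH:9]/OC(F)(F)F`. The first is a three-atom chain: C2 is triple-bonded to N3, N3 carries a formal plus charge, and N3 is joined to C8, a methylene end with a formal minus charge. The second is an alkene with C5 and C9 as its double-bonded carbons. C5 bears a methyl group, C9 bears a trifluoromethoxy group, and the two groups are drawn trans across the double bond. Each path ties the chain ends C2 and C8 to the two alkene carbons, makes two new carbon-carbon bonds and closes a ring. Both products are five-membered rings with one nitrogen in the ring, a carbon-nitrogen double bond, and the methyl and trifluoromethoxy groups on neighbouring ring carbons.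

The fork lies in which chain end goes to which alkene carbon. Path 2 as drawn: `[CH:2]#[N+:3][CH2-:8].C/[CH:5]=[CH:9]/OC(F)(F)F>>C[C@@H:5]1[CH2:8][N:3]=[CH:2][C@H:9]1OC(F)(F)F`. Here C2-C9 forms and C8-C5 forms, giving `C[C@@H]1CN=C[C@H]1OC(F)(F)F`. Path 1 as drawn: `[CH:2]#[N+:3][CH2-:8].C/[CH:5]=[CH:9]/OC(F)(F)F>>C[C@@H:5]1[CH:2]=[N:3][CH2:8][C@H:9]1OC(F)(F)F`. Here C2-C5 forms and C8-C9 forms, giving `C[C@@H:5]1[CH:2]=[N:3][CH2:8][C@H:9]1OC(F)(F)F`. On either path C5-C9 drops to a single bond. The two rings differ in their neighbours: in the path 2 ring, C2 sits next to the carbon with the trifluoromethoxy group and C8 next to the carbon with the methyl group, and in the path 1 ring these neighbours are swapped.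

Open questions. How far have the new bonds come at each transition state? Does one bond of a pair run in front of its partner? How high is each barrier, and do the two paths come apart there? Where do the two transition states differ, if they differ at all?

A note on terms: the bond orders are of Wiberg's kind, in the IAO basis and the charges are IAO charges, at B3LYP-D3(BJ)/def2-SVP. Take path 2's pair of new bonds. C2-C9 has covered 26% of the way to its product bond order at the transition state of path 2, and C8-C5 has covered 27% of the way to its product bond order. The same look at path 1: C2-C5 has covered 27% of the way to its product bond order at the transition state of path 1, and C8-C9 has covered 26% of the way to its product bond order. Is either bond of a pair in front? At the transition state of path 2, C8-C5 and C2-C9 are about equally far along, and at the transition state of path 1, C2-C5 and C8-C9 are about equally far along. And where do the saddle points stand along the way from the molecules to the ring? The transition state is early in both paths.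

Now the energies, for both paths at once. Here the level is ωB97M-V/def2-TZVP//B3LYP-D3(BJ)/def2-SVP in the gas phase, energies are told in electronic energy and a barrier is measured from the separated molecules, save where something else is named. Set side by side in the calculation, the barrier in electronic energy above the separated molecules at ωB97M-V/def2-TZVP//B3LYP-D3(BJ)/def2-SVP in the gas phase on path 2, 10.2 kcal/mol, and that on path 1, 10.4 kcal/mol, are about the same. Written as a gap, the barrier in electronic energy above the separated molecules at ωB97M-V/def2-TZVP//B3LYP-D3(BJ)/def2-SVP in the gas phase of path 1 and that of path 2 lie 0.2 kcal/mol apart, which counts as about the same. Verdict for these notes: path 2 and path 1 lie too close to name a winner.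

Next question: where might the transition states part, atom by atom? For the chain ends, the two paths are about the same in the charge on C2 and the charge on C8, all at the transition state. That leaves the alkene carbons, and each of them has a different partner on each path: C5 meets C8 on path 2 and C2 on path 1, while C9 meets C2 on path 2 and C8 on path 1. The carbon with the methyl group shows -0.20 e on C5 at the transition state of path 2 next to -0.17 e on C5 at the transition state of path 1. The carbon with the trifluoromethoxy group shows 0.02 e on C9 at the transition state of path 2 next to -0.01 e on C9 at the transition state of path 1.

Then the two rings at the far end of each path. The reaction energy in electronic energy between the separate, relaxed molecules of the two sides at ωB97M-V/def2-TZVP//B3LYP-D3(BJ)/def2-SVP in the gas phase on path 2, -75.8 kcal/mol, is higher than that on path 1, -76.9 kcal/mol. A final pair to keep in these notes: the barrier in electronic energy above the separated molecules at B3LYP-D3(BJ)/def2-SVP in the gas phase on path 2, 6.8 kcal/mol, and that on path 1, 6.8 kcal/mol, are about the same.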